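`O=[S@:5]1[CH2:8][CH:7]=[CH:2][C@@H:3](c2ccccc2F)[O:6]1`

Six atoms make up the ring in which the bonds change: S5, C8, C7, C2, C3 and O6. Going round it, S5 is bonded to O6 and to the methylene carbon C8, and C8 is bonded to C7. C7 and C2 share the one double bond of the ring. C2 is bonded to C3, C3 is bonded to O6, and the ring is complete. Outside the ring, S5 carries a second oxygen, held by a double bond, and C3 carries a hydrogen and a phenyl ring with fluorine on the carbon next to the point of attachment.

The step as drawn is `O=[S@:5]1[CH2:8][CH:7]=[CH:2][C@@H:3](c2ccccc2F)[O:6]1>>O=[S:5]=[O:6].Fc1ccccc1/[CH:3]=[CH:2]\[CH:7]=[CH2:8]`. The step drawn here, read from left to right, is a retro-hetero-Diels-Alder loss of sulfur dioxide from a sultine to a diene.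

One molecule stands on the left and two stand on the right, sulfur dioxide and the diene, and the six-membered ring is gone. Reading the two sides against each other, C8-S5 and C3-O6 break. C8-C7 rises to a double bond, and C2-C3 rises to a double bond as well. C7-C2 drops to a single bond. O6-S5 rises to a double bond, and S5 then holds two oxygens, each by a double bond. The carbons C3, C2, C7 and C8 remain joined as an open chain, with the fluorinated phenyl ring on C3 at one end and the methylene carbon C8 at the other.

Now for the path, from the reactant end onward. Barriers are counted from the minimum at the reactant end of the path; unless something else is named they are given in electronic energy, in the gas phase, at B3LYP-D3(BJ)/def2-SVP. This step's numbers are for its exo transition state. The bond orders are of Wiberg's kind, in the IAO basis. The path runs in one stage.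

The two bonds to watch are C8-S5 and C3-O6. 2% into the stretch of the path in which the bonds change, the electronic energy at B3LYP-D3(BJ)/def2-SVP in the gas phase stands at 5.8 kcal/mol above the minimum at the reactant end of the path; C8-S5 is 1.95 Å long (bond order 0.78), C3-O6 is 1.48 Å long (0.88).

Where does the transition state lie? The transition state comes at 40% of the stretch of the path in which the bonds change.

How high is the climb to it? In the calculation the climb comes out as a 20.3 kcal/mol barrier in electronic energy above the minimum at the reactant end of the path at B3LYP-D3(BJ)/def2-SVP in the gas phase. Beside it stands a 26.0 kcal/mol barrier in electronic energy above the minimum at the reactant end of the path at ωB97M-V/def2-TZVP//B3LYP-D3(BJ)/def2-SVP in the gas phase.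

How far have the bond changes come at the transition state? Judged by how far the bond changes have come at the transition state, 53% on average (under 40% early, over 60% late), the transition state is central; the per cent of the stretch says where it lies on the way, which is another measure.

And what do C8-S5 and C3-O6 look like at the transition state? 40% into the stretch of the path in which the bonds change, the electronic energy at B3LYP-D3(BJ)/def2-SVP in the gas phase stands at 20.3 kcal/mol above the minimum at the reactant end of the path; C8-S5 is 2.22 Å long (bond order 0.47), C3-O6 is 1.98 Å long (0.39).

Then look again at the pairs C8-S5 and C3-O6. 97% into that stretch the energy stands at 9.7 kcal/mol; C8-S5 is 2.72 Å long (bond order 0.11), C3-O6 is 2.59 Å long (0.04). At 97% of that stretch the path is not yet at its end: the energy there lies 2.9 kcal/mol above the minimum at the product end of the path. The calculation gives a reaction energy in electronic energy between the minima at the two ends of the path at B3LYP-D3(BJ)/def2-SVP in the gas phase that comes to 6.8 kcal/mol.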